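Start with what the drawing shows. The reactant `N[C:9]1=[N:3]C[C:7](=O)[CH2:6]N1` is a six-membered ring. C9 carries an amino group outside the ring, is double-bonded to the ring nitrogen N3 and is single-bonded to a second ring nitrogen, an N-H. That N-H is joined to the methylene C6, and C6 is joined to the ketone carbon C7. A further methylene links C7 back to N3. The product `N[C@:9]1([N:3]2C[C:7]2=O)N[CH2:6]1` has two three-membered rings joined through the bond between C9 and N3. One ring holds C9, C6 and the N-H nitrogen. The other holds N3, its methylene neighbour and C7, which keeps its oxygen.

To get from one to the other, C6-C9 forms, C7-N3 forms and C6-C7 breaks. The drawn double bond C9-N3 drops to a single bond. The four atoms C6, C7, N3 and C9 make up the ring of the transition state.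

What would one make of this from the structures alone? The forecaster reasoned that N3 with its lone pair was the only good nucleophile and that C7 was the natural electrophile. It therefore expected the bond from N3 to C7 to develop before the loss of the bond between C6 and C7. The forecaster thought that a carbonyl carbon turning tetrahedral would weaken its bond to C6 and push C6 with its bonding pair toward C9. So it expected a first phase of nitrogen attack and then the carbon migration, two stages through a single saddle point. The forecaster argued that the product should lie above the reactant, since two small rings are built and the conjugated guanidine and a normal ketone are given up. On that reasoning it expected a transition state close to the product in character. The same reasoning led it to expect a very costly climb.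

Now follow the path. Two conventions are needed: what follows is electronic energy at B3LYP-D3(BJ)/def2-SVP in the gas phase wherever nothing else is named, with each barrier counted from the minimum at the reactant end of the path, and by bond order is meant the Wiberg bond order in the IAO basis.

The place to look is the four-atom ring, about midway through the bond changes: at 48% of the stretch of the path in which the bonds change the electronic energy at B3LYP-D3(BJ)/def2-SVP in the gas phase is 89.5 kcal/mol above the minimum at the reactant end of the path, with C6-C9 at 2.01 Å (bond order 0.15), C7-N3 at 1.68 Å (0.48), C6-C7 at 2.17 Å (0.51).

Where does the top of the path lie? The calculation gives that the transition state lies at 64% of the stretch of the path in which the bonds change. On the position: the blind forecast that the transition state would be late holds: judged by how far the bond changes have come, the transition state is late.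

How high is that top? The calculation gives a 98.8 kcal/mol barrier in electronic energy above the minimum at the reactant end of the path at B3LYP-D3(BJ)/def2-SVP in the gas phase. With the second functional on the same geometries it gives a 97.6 kcal/mol barrier in electronic energy above the minimum at the reactant end of the path at ωB97M-V/def2-TZVP//B3LYP-D3(BJ)/def2-SVP in the gas phase. On the height: the blind forecast of 78.0 kcal/mol for the barrier in electronic energy above the minimum at the reactant end of the path at B3LYP-D3(BJ)/def2-SVP in the gas phase came out 20.8 kcal/mol too low.

Beyond the top, the thing to check is whether the two small rings are closed and how distant C6 is from C7. Near the product end, at 99% of the stretch of the path in which the bonds change the electronic energy at B3LYP-D3(BJ)/def2-SVP in the gas phase is 74.7 kcal/mol above the minimum at the reactant end of the path, with C6-C9 at 1.53 Å (bond order 0.91), C7-N3 at 1.40 Å (1.01), C6-C7 at 2.61 Å (0.01).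

That leaves the question of how the three bond changes are spread over the path. The calculation places them as follows: C6-C7 reaches half of its change at 50% of the stretch of the path in which the bonds change, C7-N3 reaches half of its change at 55% of that stretch, and C6-C9 reaches half of its change at 67% of that stretch. On the sequence: the blind forecast that C7-N3 would change before C6-C7 along the path stays open: the calculation does not settle it. On the shape of the path: the forecast that the path would run in two stages does not hold: along the path the bonds change in one stage.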